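The bonds to be made and broken stand in the labelled reaction `CC[C@@H:9](C(F)(F)F)[C:8](=O)[CH:6]=[N+:4]=[N-:5]>>CC[C@@H:9](C(F)(F)F)[CH:6]=[C:8]=O.[N:4]#[N:5]`: C9-C6 forms, and C9-C8 and C6-N4 break. As drawn, from left to right, this step is a Wolff rearrangement. The reactant, `CC[C@H:9]([C:8](=O)[CH:6]=[N+:4]=[N-:5])C(F)(F)F`, is an open-chain diazo ketone, and its reacting atoms run from the stereocentre C9 through the carbonyl carbon C8 to the diazo carbon C6, with N4 and N5 at the end of the chain. C9 bears a hydrogen, an ethyl group and a trifluoromethyl group, and its fourth bond goes to C8. C8 bears the carbonyl oxygen and has single bonds to C9 and to C6. C6 bears one hydrogen and is drawn with a double bond to N4. N4 carries a formal positive charge and the terminal N5 a formal negative charge, with N4-N5 drawn as a double bond. The ethyl and trifluoromethyl groups stand on C9, and none of their own bonds is among those that change. As drawn, C9 exchanges C8 for C6 as its partner, and C6-N4 breaks to release N4 and N5 as `[N:4]#[N:5]`, with N4-N5 drawn as a triple bond. C8-C6 rises to a double bond. The organic product, `CC[C@H:9]([CH:6]=[C:8]=O)C(F)(F)F`, is a ketene: C6 now bears C9, one hydrogen and a double bond to C8, and C8 bears two double bonds, one to C6 and one to its oxygen. The configuration drawn at C9 is carried over, with C6 in the place of C8. Counted from the reactant at its lowest located minimum: electronic energies, gas phase, geometries from B3LYP-D3(BJ)/def2-SVP throughout. From B3LYP-D3(BJ)/def2-SVP to B3LYP-D3(BJ)/def2-TZVP this step's barrier goes from 44.4 kcal/mol to 38.7 kcal/mol: by -5.7 kcal/mol. The 101 steps of its class computed alike show -5.7 kcal/mol in the median for that change, eight of ten between -6.2 kcal/mol and -4.9 kcal/mol: this step lies inside that span. What to allow for on a next step of this class computed alike: 0.8 kcal/mol around the barrier at B3LYP-D3(BJ)/def2-SVP with the class's median added, as in eight of ten or more of these steps. For this step the sum is 38.7 kcal/mol and the barrier at B3LYP-D3(BJ)/def2-TZVP 38.7 kcal/mol: 0.0 kcal/mol apart, within the allowance; with nothing added the two barriers lie 5.7 kcal/mol apart; this step is one of the 101 steps counted.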